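In `O=c1n([C@H]2C[C@@H]([C@H](O2)CO)O)cc(c(=O)[nH]1)[C:1](=[CH2:2])Cl.C[CH:8]C>>n1(c(=O)[nH]c(=O)c(c1)[C:1]([CH2:2][CH:8](C)C)Cl)[C@H]1C[C@@H]([C@@H](CO)O1)O`, C1 carries a chlorine atom and the ring with its two carbonyl groups. C2, joined to it by a double bond, is a methylene end with only hydrogens on it. C8 is the radical carbon of the isopropyl radical, and two methyl groups sit on it. What happens here is an addition of a carbon radical to the unsubstituted end of a vinyl arene.

Which bonds change? C2-C8 forms, and C2-C1 turns into a single bond. The unpaired electron stands on C8 in the reactants and on C1 in the product.

How high should the barrier be, and how long the forming bond? From the structures one would expect the chlorine and the ring to stabilise the new radical at C1. The forecaster reasoned that the transition state should therefore come early. The forecaster argued that charge should flow from the nucleophilic radical to the alkene, and that this should lower the barrier. It judged that a vinyl group twisted out of the ring plane would capture only part of the stabilisation. It reasoned that weak binding between the two partners would add to the barrier. The forecaster expected the forming bond to stand well beyond a normal single bond.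

What does the saddle point look like? The optimised structure has a C2-C8 distance of 2.34 Å at the transition state and a C2-C1 distance of 1.35 Å at the saddle point. The reactant has C2-C1 of length 1.32 Å at the start of the path. The product shows C2-C8 measuring 1.54 Å at the product end and a C2-C1 distance of 1.49 Å at the product end. The blind guess of 2.35 Å for C2-C8 at the saddle point came out 0.01 Å too long.

How high does the barrier lie? Energies are gas-phase electronic energy, measured from the complex of both partners. A neural network potential named OrbMol v2 yielded the structures and energies. The step faces a 4.2 kcal/mol barrier. The blind guess of 6.5 kcal/mol for the barrier proved 2.3 kcal/mol too high. The start is one located arrangement of the partners, in one conformer, which need not be the lowest.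

Where does the step finish? The computation yields a reaction energy of -32.9 kcal/mol between the two end minima. The potential imitates ωB97M-V/def2-TZVPD.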